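Which bonds have to be made and broken in `CC(C)C[C:3](=[CH2:4])[CH2:1][N+:8](C)(C)[O-:6]>>CC(C)C[C:3]([CH2:4][O:6][N:8](C)C)=[CH2:1]`?

C4-O6 has to be made, and C1-N8 has to be broken. As drawn, from left to right, this step is a [2,3]-Meisenheimer rearrangement of an allylic amine oxide. On the left stands the amine oxide, in which N8 carries a positive formal charge and O6 a negative one. Besides O6, N8 bears two methyl groups and the methylene carbon C1. C1 is attached to C3, and C3 is joined by a double bond to the methylene end C4. C3 also bears an isobutyl group. The reacting atoms run as one chain through the reactant, from C4 through C3, C1 and N8 to O6, and the new bond joins the two ends of that chain. On the right stands a neutral hydroxylamine ether, with no formal charge on any atom. Its oxygen O6 links N8 to C4, and C4 is now a methylene group between O6 and C3. C4-C3 drops to a single bond. C3-C1 rises to a double bond, and C1 is the methylene end of the new alkene.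

The energies are electronic, in the gas phase; a reaction energy is the difference between the reactant and the product, each at its lowest located minimum; the two levels differ in how the energy is computed, not in the structures: the geometries are those of B3LYP-D3(BJ)/def2-SVP. The reaction energy of this step is -14.1 kcal/mol at B3LYP-D3(BJ)/def2-SVP, -11.1 kcal/mol at ωB97M-V/def2-TZVP; that is a shift of +3.0 kcal/mol. Within the class, over 91 counted steps, the shift has its median at +3.3 kcal/mol; +1.3 kcal/mol to +4.1 kcal/mol holds eight of ten; this step, one of those counted, lies inside that span. Given a further step of the class, add 3.3 kcal/mol to the value at B3LYP-D3(BJ)/def2-SVP, and the result estimates that step's reaction energy at ωB97M-V/def2-TZVP, with a margin of 2.0 kcal/mol, that span's farthest reach from its median; that margin is on the change of level alone; the margin, 2.0 kcal/mol, is more than half of the median's 3.3 kcal/mol: the rule tells which way the reaction energy shifts rather than by how much. Worked on this step, -14.1 kcal/mol plus 3.3 kcal/mol makes -10.8 kcal/mol; the calculation at ωB97M-V/def2-TZVP has -11.1 kcal/mol, 0.3 kcal/mol away, inside the margin; if the 3.3 kcal/mol is left out, the gap comes to 3.0 kcal/mol.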